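A: Structures first: `[C@H]1([C@H]([C@H](CN1Cc1c[nH]c2c1[n:8]cnc2O)O)O)CO.[CH3:9][Cl:5]>>[n+:8]1(cnc(O)c2c1c(c[nH]2)CN1C[C@@H]([C@H](O)[C@H]1CO)O)[CH3:9].[Cl-:5]`. The substrate holds a six-membered ring with two nitrogens, fused to a five-membered ring. N8 is one of those two nitrogens, carries no hydrogen and is bonded to two ring carbons, one of them shared by both rings. Next to that shared carbon stands the carbon bearing the methylene link to the saturated nitrogen ring with its hydroxyl groups. C9 carries three hydrogens and Cl5.

B: What differs between the two sides?

A: N8-C9 forms and C9-Cl5 breaks. The product has a formal positive charge on N8, and Cl5 stands alone with a negative charge. As drawn, the step is a halide displacement at carbon by the ring nitrogen of a pyridine-type heteroarene.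

B: How high is the barrier, in which kind of energy, and counted from which zero?

A: For this step, counting starts at the separated molecules, with gas-phase electronic energy, except where stated. OrbMol v2 (a neural network potential) gave geometries and energies. This step has a 22.1 kcal/mol barrier in electronic energy above the isolated molecules. The path was traced from one initial conformer.

B: That is the bare electronic energy. What happens in the next kind of energy available?

A: Free energy (low modes after Grimme, at 298 K and 1 atm) instead of electronic energy raises the barrier counted from the isolated molecules by 14.9 kcal/mol. The step then has a 37.0 kcal/mol barrier in free energy above the separate molecules.

B: What does the treatment of low modes do?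

A: Each vibration's entropy is placed between that of a harmonic oscillator and that of a free rotor, the softer vibrations lying closer to the rotor, while zero-point energy and enthalpy remain harmonic.

B: Now the other zero, the two partners held as one pair. How high is the barrier there?

A: The step has a 30.0 kcal/mol barrier in electronic energy above the partners' complex. Counting from the partners' complex instead of the isolated molecules adds 7.9 kcal/mol to the electronic barrier. The free-energy counterpart is a 32.3 kcal/mol barrier in free energy above the two partners' complex. The potential mimics ωB97M-V in def2-TZVPD.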